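`Cl[C:4]([CH:3]=[C:7]=[O:5])=[O:1].C[Si](C)(C)[C:10]#[CH:9]>>C[Si](C)(C)[c:10]1[o:1][c:4](Cl)[cH:3][c:7](=[O:5])[cH:9]1`

`Cl[C:4]([CH:3]=[C:7]=[O:5])=[O:1].Cl[C:10]#[CH:9]>>Cl[c:4]1[cH:3][c:7](=[O:5])[cH:9][c:10](Cl)[o:1]1`

Read from left to right, both reactions drawn here are of one class: each is a [4+2] cycloaddition of an alpha-oxoketene with an alkyne to a 4H-pyran-4-one.

The single change between the two structures is the group on C10 of the alkyne: a trimethylsilyl group in the trimethylsilyl member, a chlorine atom in the chloro member. The other reactant is the same in both: an alpha-oxoketene in which C3 carries a hydrogen and stands between the ketene carbon C7, doubly bonded to O5, and the acid chloride carbon C4, which bears chlorine and is doubly bonded to O1. The alkyne is terminal, with its hydrogen on C9. In both members two bonds form, O1-C10 and C7-C9, and no bond breaks as drawn. O1-C4 drops to a single bond, C4-C3 rises to a double bond, and C3-C7 drops to a single bond. The triple bond C10-C9 becomes a double bond. The changed group sits on C10, an atom that gains a bond, and next to C9, which gains one as well. Each product is a six-membered ring with one ring oxygen. In that ring O1 links C4 and C10, C7 carries O5 as a carbonyl, and C4 keeps its chlorine. C10 bears the trimethylsilyl group in the product of the trimethylsilyl member and a second chlorine in the product of the chloro member.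

No lower barrier is named where the two lie within 1.0 kcal/mol; the energies in both media rest on the geometries optimised in the gas phase; the zero of both barriers is the separated molecules; the kind of energy and the level stay the same throughout: electronic energy, at B3LYP-D3(BJ)/def2-SVP. In the gas phase one finds a barrier of 11.7 kcal/mol for the trimethylsilyl member and of 16.2 kcal/mol for the chloro member, a gap of 4.5 kcal/mol with the trimethylsilyl member as the lower. In a conductor-like polarizable continuum model of toluene the barrier is 12.8 kcal/mol for the trimethylsilyl member and 16.1 kcal/mol for the chloro member, a gap of 3.3 kcal/mol with the trimethylsilyl member as the lower. Set against the gas phase, the conductor-like model of toluene moves the trimethylsilyl member's barrier by +1.1 kcal/mol and the chloro member's by -0.1 kcal/mol; the gap between the two, counted as the chloro member's barrier less the trimethylsilyl member's, changes from +4.5 kcal/mol to +3.3 kcal/mol, by 1.2 kcal/mol. With 299 pairs of 216 reactions of this class counted, a barrier's move has a median size of 1.4 kcal/mol, a gap's move one of 0.2 kcal/mol, and eight of ten gaps move by no more than 0.4 kcal/mol; 196 of the pairs have a gap that is called in the gas phase: in the conductor-like model of toluene the order is kept in 181 of these, turned round in none and too close to call in 15; this pair is among those counted. Where a further pair of the class comes in, what the gap is in the gas phase serves as the estimate in the conductor-like model of toluene, and 0.4 kcal/mol is what eight of ten keep within; against a gap's 0.2 kcal/mol, a barrier's own median move is 1.4 kcal/mol: twice as much or more; these numbers leave aside how near the continuum model comes to the truth. The gap of this pair moves by 1.2 kcal/mol, which lies beyond the 0.4 kcal/mol of eight in ten; the trimethylsilyl member has the lower barrier in the gas phase and in the conductor-like model of toluene alike: the order holds.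

How often such an estimate holds was counted on some computed cases of the class; for further cases it may hold less often.

Outside that comparison, on the same geometries, the more reliable ωB97M-V/def2-TZVP gives gas-phase barriers of 20.4 kcal/mol for the trimethylsilyl member and 24.0 kcal/mol for the chloro member.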